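In `CC(C)(C)C=[C:9]=[O:6]` a tert-butyl group sits on the carbon next to C9, the central ketene carbon, which also carries O6. In `O=[C:3]=[CH:5]Br` a bromine sits on C5, and C5 is bonded to the central ketene carbon C3. The reaction as drawn is `CC(C)(C)C=[C:9]=[O:6].O=[C:3]=[CH:5]Br>>CC(C)(C)/C=[C:9]1\[O:6][C:3](=O)[C@@H:5]1Br`.

The step drawn here, read from left to right, is a [2+2] cycloaddition of two ketenes to a 4-alkylidene beta-lactone (the diketene type).

C5-C9 and C3-O6 are the new bonds. C5-C3 drops to a single bond, and C9-O6 drops to a single bond. The product holds a four-membered ring. The bromine stays on C5, and the tert-butyl group ends up on the alkene carbon outside the ring.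

The forecaster reasoned that the bromine on C5 should make C3 more electrophilic. It reasoned that C5-C9 would form ahead of C3-O6, and that this uneven closure would lower the barrier. The tert-butyl group was expected to hinder the approach only slightly. For the overall energy, the forecaster argued that two new sigma bonds should outweigh the cost of the ring and the lost cumulene stabilisation. The step would then release energy.

What follows is electronic energy at ωB97M-V/def2-TZVP on geometries from B3LYP-D3(BJ)/def2-SVP in the gas phase wherever nothing else is named, with each barrier counted from the separated molecules. For the climb to the saddle point, the calculation arrives at a barrier in electronic energy above the separated molecules at ωB97M-V/def2-TZVP//B3LYP-D3(BJ)/def2-SVP in the gas phase that comes to 19.3 kcal/mol. The blind forecast of 21.0 kcal/mol for the barrier in electronic energy above the separated molecules at ωB97M-V/def2-TZVP//B3LYP-D3(BJ)/def2-SVP in the gas phase was 1.7 kcal/mol too high, which counts as a hit.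

The overall step comes out with a reaction energy of -31.5 kcal/mol in electronic energy between the separate, relaxed molecules of the two sides at ωB97M-V/def2-TZVP//B3LYP-D3(BJ)/def2-SVP in the gas phase. The blind forecast of -26.0 kcal/mol for the reaction energy in electronic energy between the separate, relaxed molecules of the two sides at ωB97M-V/def2-TZVP//B3LYP-D3(BJ)/def2-SVP in the gas phase was 5.5 kcal/mol too high.

The same saddle point can be quoted in other kinds of energy. The ladder starts with zero-point energy, where going from electronic energy to electronic energy with zero-point energy at B3LYP-D3(BJ)/def2-SVP in the gas phase moves the barrier, counted from the separated molecules, by 0.9 kcal/mol, which counts as about the same. Enthalpy is the next rung, with a barrier in enthalpy above the separated molecules at ωB97M-V/def2-TZVP//B3LYP-D3(BJ)/def2-SVP in the gas phase that comes to 19.8 kcal/mol. Free energy then brings a barrier in free energy (harmonic, 1 atm) above the separated molecules at ωB97M-V/def2-TZVP//B3LYP-D3(BJ)/def2-SVP in the gas phase that comes to 32.1 kcal/mol. A different treatment of the low modes gives a barrier in free energy (low modes after Grimme, 1 atm) above the separated molecules at ωB97M-V/def2-TZVP//B3LYP-D3(BJ)/def2-SVP in the gas phase that comes to 33.3 kcal/mol.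

For a dissolved species the standard state is a reference concentration, and its free energy is the value that holds at this concentration. On that footing the harmonic treatment yields a barrier in free energy (harmonic, 1 M) above the separated molecules at ωB97M-V/def2-TZVP//B3LYP-D3(BJ)/def2-SVP in the gas phase that comes to 30.2 kcal/mol. The Grimme treatment on the same footing leads to a barrier in free energy (low modes after Grimme, 1 M) above the separated molecules at ωB97M-V/def2-TZVP//B3LYP-D3(BJ)/def2-SVP in the gas phase that comes to 31.4 kcal/mol.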